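How high is the barrier this molecule must cross? Start with the drawing: `c1(cc(c(C#N)cc1)C[N:7]([CH:3]1[CH2:2][CH2:4][N:1]([CH2:8][CH2:6]1)[CH2:5]CC)C)Cl`. A piperidine ring carries a propyl chain on N1, attached through C5, and at C3 it carries N7, which bears a methyl group and a benzyl arm whose benzene ring holds a chlorine and a cyano group. The moving part is the ring itself, C4-C2-C3-C6-C8-N1. No bond forms or breaks: this is a piperidine ring leaving its chair. The chair is the one in which N7 on C3 is equatorial and C5 on N1 is axial. OrbMol v2 (a neural network potential) provided both geometries and energies.

The forecaster saw first that this was not the best chair available to the ring. The propyl chain sat axial on N1 and met the axial hydrogens on C2 and C6, the carbons flanking C3, and this crowding lifted the reference energy. N7, in contrast, was judged comfortable in its equatorial place, with the benzyl arm held well away from the piperidine. The ring nitrogen was taken to soften the torsions and to trim both the barrier and the end point of a plain ring a little. Leaving the chair was expected to swing C5 outward early, releasing part of the existing strain on the way up, while N7 stayed pseudo-equatorial at a modest cost from some eclipsing at C3. The forecaster therefore settled on a barrier somewhat below the usual value and a twist-boat above the start by less than the usual gap.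

The two minima are a chair and a twist-boat. Counting starts at the first minimum, in gas-phase electronic energy. The ring crosses a 10.8 kcal/mol barrier. The path was traced from a single initial conformer. For the barrier the guess stood at 8.5 kcal/mol, 2.3 kcal/mol too low. The end lies 4.4 kcal/mol above the start. For end minus start the guess stood at 3.5 kcal/mol, 0.9 kcal/mol too low. The path also carries a return barrier of 6.4 kcal/mol. The sum of the three bond angles at N1 goes from about 335° in the chair to 339° in the transition state and to about 335° in the twist-boat. The ring's puckering amplitude reads 0.55 Å at the transition state, against 0.57 Å in the chair and 0.77 Å in the twist-boat. The potential imitates ωB97M-V/def2-TZVPD. A chair with an axial group need not be the lower of the ring's two chairs. Other ways out of this chair, and the other chair, were not computed.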